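Which atoms make up the ring in which the bonds change? The drawn reaction names them: `CC(=O)/[CH:2]=[N+:7](/C)[O-:6].C[C:5](C)=[CH:8]CC#N>>CC(=O)[C@H:2]1[N:7](C)[O:6][C:5](C)(C)[C@H:8]1CC#N`. At the saddle point the reacting atoms C2, N7, O6, C5 and C8 form a ring of five atoms. The step drawn here, read from left to right, is a 1,3-dipolar cycloaddition of a nitrone to an alkene.

What has to be read off the structures before any energy is asked for? Two bonds form, C2-C8 and O6-C5. C2-N7 drops to a single bond, and C8-C5 drops to a single bond. C5 carries two methyl groups and C8 carries the cyanomethyl group. The saddle point is exo, with cyanomethyl as the reference group, and s-trans at the carbonyl group on C2.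

Where was that saddle point found? It and the minima on both sides were optimised at B3LYP-D3(BJ)/def2-SVP, and every other level here is a single point on those geometries. Three things stay open. How high is the barrier? How much does its number differ from level to level? How far apart in energy are the two sides of the arrow?

Before any number, the terms have to be fixed: unless something else is named, an energy here is an electronic energy at B3LYP-D3(BJ)/def2-SVP in the gas phase and a barrier is counted from the separated molecules.

What does the dispersion term do by itself? At B3LYP-D3(BJ)/def2-SVP, in electronic energy, the D3(BJ) dispersion term lowers the barrier, counted from the separated molecules, by 12.5 kcal/mol. Does the shift of one level say anything about the next? Each needs its own calculation, so the four remaining levels are taken one at a time. For the first of them, in electronic energy in the gas phase, the change from B3LYP-D3(BJ)/def2-SVP to M06-2X/def2-TZVP//B3LYP-D3(BJ)/def2-SVP raises the barrier, counted from the separated molecules, by 6.5 kcal/mol. Next, in electronic energy in the gas phase, the change from B3LYP-D3(BJ)/def2-SVP to PBE0-D3(BJ)/def2-TZVP//B3LYP-D3(BJ)/def2-SVP raises the barrier, counted from the separated molecules, by 4.7 kcal/mol. Then, in electronic energy in the gas phase, the change from B3LYP-D3(BJ)/def2-SVP to ωB97M-V/def2-TZVP//B3LYP-D3(BJ)/def2-SVP raises the barrier, counted from the separated molecules, by 5.2 kcal/mol. Finally, in electronic energy in the gas phase, the change from B3LYP-D3(BJ)/def2-SVP to ωB97X-D/6-311+G(d,p)//B3LYP-D3(BJ)/def2-SVP raises the barrier, counted from the separated molecules, by 5.2 kcal/mol.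

A shift gives a difference, and a sceptic still wants to know the values on both ends of it. What, then, are the barriers themselves? The barrier in electronic energy above the separated molecules in the gas phase, always with the saddle point and the minima on both sides as optimised at B3LYP-D3(BJ)/def2-SVP, comes to 8.6 kcal/mol at B3LYP-D3(BJ)/def2-SVP, 21.1 kcal/mol at B3LYP/def2-SVP, 15.1 kcal/mol at M06-2X/def2-TZVP, 13.3 kcal/mol at PBE0-D3(BJ)/def2-TZVP, 13.8 kcal/mol at ωB97M-V/def2-TZVP and 13.8 kcal/mol at ωB97X-D/6-311+G(d,p).

That leaves the two sides of the arrow, and the same levels have to be asked in the same order. What separates the molecules on the left from the molecule on the right? The calculation has a reaction energy that comes to -29.3 kcal/mol between the separate, relaxed molecules of the two sides, in electronic energy at B3LYP-D3(BJ)/def2-SVP in the gas phase, and next comes a reaction energy that comes to -17.4 kcal/mol between the separate, relaxed molecules of the two sides, in electronic energy at B3LYP/def2-SVP//B3LYP-D3(BJ)/def2-SVP in the gas phase. Then stand a reaction energy that comes to -33.2 kcal/mol between the separate, relaxed molecules of the two sides, in electronic energy at M06-2X/def2-TZVP//B3LYP-D3(BJ)/def2-SVP in the gas phase and a reaction energy that comes to -29.7 kcal/mol between the separate, relaxed molecules of the two sides, in electronic energy at PBE0-D3(BJ)/def2-TZVP//B3LYP-D3(BJ)/def2-SVP in the gas phase. Last come a reaction energy that comes to -35.1 kcal/mol between the separate, relaxed molecules of the two sides, in electronic energy at ωB97M-V/def2-TZVP//B3LYP-D3(BJ)/def2-SVP in the gas phase and a reaction energy that comes to -32.9 kcal/mol between the separate, relaxed molecules of the two sides, in electronic energy at ωB97X-D/6-311+G(d,p)//B3LYP-D3(BJ)/def2-SVP in the gas phase.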